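The ring in which the bonds change at the saddle point of `c1ccc([CH:1]=[N+:2]=[N-:9])cc1.FC(F)(F)[C:3]#[CH:6]>>FC(F)(F)[C:3]1=[CH:6][N:9]=[N:2][C@@H:1]1c1ccccc1` has five atoms: C1, N2 and N9 of the diazo chain, and C3 and C6 of the alkyne. In the diazo compound, C1 carries a phenyl group and one hydrogen and is drawn doubly bonded to N2; N2 bears a formal positive charge and N9 a formal negative charge. In the alkyne, the triple bond C3-C6 joins C3, the carbon that carries the trifluoromethyl group, to C6, the terminal carbon that carries one hydrogen. Three sides of the ring are bonds that the reactants already hold: C1-N2, N9-N2 and C3-C6. The other two sides are new: C1-C3 forms between the carbon end of the chain and the substituted alkyne carbon, and N9-C6 forms between the nitrogen end of the chain and the terminal alkyne carbon. The product as drawn therefore has the trifluoromethyl group on the ring carbon bonded to C1, and the ring carbon bonded to N9 keeps its hydrogen. C1-N2 drops to a single bond, and C3-C6 drops to a double bond. N9-N2 is drawn as a double bond on both sides of the arrow, and both nitrogens of the product are drawn uncharged. C1 now has four single bonds, to N2, C3, its hydrogen and the phenyl group, and the product is drawn as one enantiomer at this centre. Both hydrogens stay on their carbons, so no hydrogen moves in this step. C1-C3 and N9-C6 form in the same step, through the one saddle point. What is the height of this saddle point? Energies are electronic, at B3LYP-D3(BJ)/def2-SVP; the barrier is counted from the complex of the two partners; each number in a solvent rests on single points at the gas-phase geometries and is set against the gas phase; 0.5 kcal/mol or less counts as about the same. For the step that forms C1-C3 and N9-C6, the calculation gives a barrier of 12.9 kcal/mol in the gas phase. With the conductor-like model, acetonitrile raises the barrier by 0.2 kcal/mol; toluene raises it by 0.1 kcal/mol: both count as about the same as in the gas phase. With SMD, acetonitrile raises the barrier by 0.3 kcal/mol; toluene raises it by 0.2 kcal/mol: both count as about the same as in the gas phase. Which of the two continuum models is used, the conductor-like one or SMD, moves the barrier by no more than 0.5 kcal/mol for either solvent. Charges are IAO charges. The labelled atoms are the diazo carbon C1, the diazo nitrogens N2 and N9, and the alkyne carbons C3 and C6; at them C1-C3 and N9-C6 form, C1-N2 drops to a single bond and C3-C6 drops to a double bond. Signs aside, the labelled atoms bear 0.14 e less charge at the transition state than at the reactant end of the path. In every 100 steps computed alike whose labelled atoms bear over 0.10 e less charge, signs aside, at the transition state, acetonitrile in the conductor-like model lowers the barrier in 31, raises it in 33 and leaves it about the same in 36: this step belongs to the 36 with about the same barrier; in SMD acetonitrile leaves this step's barrier about the same.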